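The bonds to be made in `O=c1o[cH:5][cH:4][cH:3][cH:6]1.C[Se][CH:9]=[CH2:2]>>C[Se][C@H:9]1[C@@H:6]2C(=O)O[C@@H:5]([CH:4]=[CH:3]2)[CH2:2]1` are C6-C9 and C5-C2, and no pair of atoms loses its connection. C6 is the ring carbon beside the carbonyl carbon, and C5 is the ring carbon beside the ring oxygen. C9 carries the methylseleno group, and C2 is the methylene end of the alkene. In the product, C9-C2 drops to a single bond, C6-C3 drops to a single bond, C4-C5 drops to a single bond, and C3-C4 rises to a double bond. The ester group stays whole and ends up as a bridge between C6 and C5. The step drawn here, read from left to right, is a Diels-Alder reaction of a 2-pyrone with an alkene.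

The saddle point of this step and the minima on both sides were optimised at B3LYP-D3(BJ)/def2-SVP, and every other level named below is a single point on those structures. How high is the barrier for making the two new bonds, what is the reaction energy, and how far do these numbers differ from level to level? The setting, unless another is named: electronic energy, B3LYP-D3(BJ)/def2-SVP, the gas phase; a barrier is measured from the separated molecules. For the saddle point, the calculation arrives at a 15.2 kcal/mol barrier in electronic energy above the separated molecules at B3LYP-D3(BJ)/def2-SVP in the gas phase. The two ends of the step are separated by a reaction energy in electronic energy between the separate, relaxed molecules of the two sides at B3LYP-D3(BJ)/def2-SVP in the gas phase that comes to -25.4 kcal/mol.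

The dispersion term is the next thing to take away, with the basis set kept. What remains is a 25.0 kcal/mol barrier in electronic energy above the separated molecules at B3LYP/def2-SVP//B3LYP-D3(BJ)/def2-SVP in the gas phase. Put as a shift, at B3LYP-D3(BJ)/def2-SVP, in electronic energy, the D3(BJ) dispersion term lowers the barrier, counted from the separated molecules, by 9.8 kcal/mol. For the two ends of the step, the same single points yield a reaction energy in electronic energy between the separate, relaxed molecules of the two sides at B3LYP/def2-SVP//B3LYP-D3(BJ)/def2-SVP in the gas phase that comes to -16.4 kcal/mol.

What happens when the basis set is exchanged as well? The saddle point now comes out with a 24.5 kcal/mol barrier in electronic energy above the separated molecules at B3LYP/6-31G(d)//B3LYP-D3(BJ)/def2-SVP in the gas phase. Its companion for the two ends is a reaction energy in electronic energy between the separate, relaxed molecules of the two sides at B3LYP/6-31G(d)//B3LYP-D3(BJ)/def2-SVP in the gas phase that comes to -17.5 kcal/mol. Against the geometry's own level, in electronic energy in the gas phase, the change from B3LYP-D3(BJ)/def2-SVP to B3LYP/6-31G(d)//B3LYP-D3(BJ)/def2-SVP raises the barrier, counted from the separated molecules, by 9.3 kcal/mol.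

One further level remains, with a different functional and a different basis set. On the same structures, the saddle point carries a 20.4 kcal/mol barrier in electronic energy above the separated molecules at ωB97M-V/def2-TZVP//B3LYP-D3(BJ)/def2-SVP in the gas phase. The two ends of the step are then separated by a reaction energy in electronic energy between the separate, relaxed molecules of the two sides at ωB97M-V/def2-TZVP//B3LYP-D3(BJ)/def2-SVP in the gas phase that comes to -30.2 kcal/mol. Against the geometry's own level once more, in electronic energy in the gas phase, the change from B3LYP-D3(BJ)/def2-SVP to ωB97M-V/def2-TZVP//B3LYP-D3(BJ)/def2-SVP raises the barrier, counted from the separated molecules, by 5.2 kcal/mol.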